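Which bonds have to be made and broken in `COC(=O)C[C:2](=[O:9])[SiH:5](C)C>>COC(=O)C[C:2][O:9][SiH:5](C)C`? Si5-O9 has to form and Si5-C2 has to break.

As drawn, from left to right, this step is a 1,2-shift of silicon from carbon to oxygen in an acylsilane.

What sits at the reacting atoms in the reactant? C2 is a carbonyl carbon: it holds O9 by a double bond, Si5 by a single bond, and a methylene group that links it to a methyl ester. Si5 carries one hydrogen and two methyl groups beside its bond to C2. O9 is bonded to C2 alone.

What becomes of the bond between C2 and O9? C2-O9 drops to a single bond.

What is new in the product? O9 now links C2 and Si5, and Si5 bears O9 where it bore C2 in the reactant. C2 now has two bonds, to O9 and to the methylene group, and is drawn as a neutral carbene carbon.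

The two barriers are taken from the reactant at its lowest located minimum; one level serves throughout, B3LYP-D3(BJ)/def2-SVP in the gas phase, for geometries and harmonic frequencies too; in this class one molecule passes through the saddle point. No vibration is ever at rest; what all of them keep at absolute zero is the zero-point energy, and its change enters the barrier. This step has an electronic barrier of 38.8 kcal/mol; with zero-point energy it stands at 37.7 kcal/mol: a correction of -1.1 kcal/mol. 86 steps counted for the class: a median correction of -0.8 kcal/mol, four in five between -1.1 kcal/mol and -0.4 kcal/mol; this step's correction lies at the lower end of that range. Taking 0.8 kcal/mol off the electronic barrier of each of these steps gave the one with zero-point energy to within 0.4 kcal/mol in at least four cases in five: the margin to keep. Here: 38.0 kcal/mol with the median correction, 37.7 kcal/mol by the calculation: 0.3 kcal/mol apart, inside the margin. This step's electronic barrier is better taken from ωB97M-V/def2-TZVP, which on the same geometries gives 31.5 kcal/mol.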